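`[cH:6]1[cH:3][n:1][n:10][cH:4][n:2]1.C/[CH:11]=[CH:9]/C>>C[C@@H:11]1[C@@H:3]2[CH:6]=[N:2][C@@H:4]([N:10]=[N:1]2)[C@H:9]1C`

`[cH:6]1[cH:3][n:1][n:10][cH:4][n:2]1.C[Si](C)(C)/[CH:9]=[CH:11]/C>>C[Si](C)(C)[C@H:9]1[C@H:4]2[N:10]=[N:1][C@H:3]([CH:6]=[N:2]2)[C@@H:11]1C`

One class holds both reactions shown: taken from left to right as drawn, either one is a Diels-Alder reaction of an azine with an alkene or allene.

The methyl member and the trimethylsilyl member share their azine: each left-hand side holds the same six-membered ring of three nitrogen and three carbon atoms, read round as C6, C3, N1, N10, C4, N2, and beside it an alkene with the double bond C11-C9. Each right-hand side holds one bicyclic molecule, with C3 and C4 as bridgeheads linked by three two-atom bridges: C6 and N2, N1 and N10, C11 and C9. Two bonds stand on the right-hand side that the left-hand side lacks: C3-C11 forms, and C4-C9 forms. No link between two atoms is gone. C11-C9 drops to a single bond. N1-N10 and C6-N2 rise to double bonds, while C3-N1, N10-C4, C6-C3 and C4-N2 drop to single bonds. The one group changed between the members stands on C9: a methyl group in the methyl member, a trimethylsilyl group in the trimethylsilyl member. It therefore sits directly on an atom whose bonds change. On the left-hand side that atom is an alkene carbon; on the right-hand side it is a ring carbon bonded to C4 and C11.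

The four numbers rest on the structures optimised at B3LYP-D3(BJ)/def2-SVP, on which the harmonic frequencies are computed at the same level; a reaction energy is, for both members, the difference between the separate, relaxed molecules of the two sides, left-hand side subtracted from right-hand side; only the kind of energy changes; level and medium stay B3LYP-D3(BJ)/def2-SVP and the gas phase; reaction energies are ranked with their signs, the more negative being the lower, and not ranked at 1.0 kcal/mol or less apart; the zero-point-corrected energy of a molecule is its electronic energy together with what its harmonic vibrations hold at absolute zero. In electronic energy, -14.9 kcal/mol is computed as the reaction energy of the methyl member, -15.9 kcal/mol as that of the trimethylsilyl member; neither is named as the lower, since 1.0 kcal/mol is too close to call. The methyl member's reaction energy in the zero-point-corrected energy amounts to -10.3 kcal/mol, the trimethylsilyl member's to -11.6 kcal/mol; the trimethylsilyl member's reaction energy is the lower of the two, by 1.3 kcal/mol. Run the trimethylsilyl member's reaction forwards and the methyl member's backwards, on paper: the energy of that exchange is the trimethylsilyl member's reaction energy less the methyl member's. On going from electronic energy to the zero-point-corrected energy the reaction energy of the methyl member shifts by +4.6 kcal/mol, the one of the trimethylsilyl member by +4.3 kcal/mol; the difference was -1.0 kcal/mol and becomes -1.3 kcal/mol: a change of 0.3 kcal/mol. For 319 counted pairs from 277 reactions of the class, one reaction energy shifts by 4.3 kcal/mol and a pair's difference by 0.3 kcal/mol (median sizes); in eight pairs out of ten the difference changes by 0.6 kcal/mol at most; 233 pairs can be ranked in electronic energy, and in the zero-point-corrected energy the ranking is unchanged in 214, reversed in none and lost, as too close, in 19; the pairs counted for the class include this pair. For one more pair from the class, take the difference in the zero-point-corrected energy to be its value in electronic energy: within 0.6 kcal/mol of that value eight times out of ten; the ranking is kept in 214 of 233 ranked pairs; one reaction energy alone shifts by 4.3 kcal/mol in the median, at least double the 0.3 kcal/mol of a difference; the accuracy of the harmonic treatment is not what these counts test. This pair: a change of 0.3 kcal/mol in the difference, within the 0.6 kcal/mol that covers eight pairs in ten; no ranking can be given in electronic energy; in the zero-point-corrected energy the trimethylsilyl member is the lower.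

How often such an estimate holds was counted on some computed cases of the class; for further cases it may hold less often.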